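`O=[C:9]1[CH:2]=[C:5](c2ccoc2)[C@@H:4]1F>>O=[C:9]=[CH:2]/[C:5](c1ccoc1)=[CH:4]\F`

`O=[C:9]1[CH:2]=[C:5](c2ccncc2)[C@@H:4]1F>>O=[C:9]=[CH:2]/[C:5](c1ccncc1)=[CH:4]\F`

The pair shown is made of two reactions of a single class: from left to right as drawn, an electrocyclic ring opening of a cyclobutenone to a vinylketene each time.

Between the two drawings one thing changes: the ring hanging on C5. The 3-furyl member carries a five-membered ring of four carbons and one oxygen, joined to C5 through a carbon that is not next to the oxygen. The 4-pyridyl member carries a six-membered ring of five carbons and one nitrogen, joined to C5 through the carbon opposite the nitrogen. On the left-hand side of each reaction stands a four-membered carbon ring: C9 carries the carbonyl oxygen, C2 bears one hydrogen and is doubly bonded to C5, and C4 carries the fluorine and closes the ring to C9. On the right-hand side that ring is open, and the four carbons form a chain with the ketene unit at the C9 end and the fluorine at the C4 end. In both reactions C9-C4 breaks, C9-C2 rises to a double bond, C5-C4 rises to a double bond, and C2-C5 drops to a single bond. The changed ring is bonded directly to C5 on each side, an atom whose bonds change, and C5 is itself next to C4, one end of the broken bond.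

Reaction energies are ranked with their signs, the more negative being the lower, and not ranked at 1.0 kcal/mol or less apart; gas phase and electronic energy are common to the four reaction energies; one definition serves both members: right-hand side less left-hand side, taken between the reactant and the product, each at its lowest located minimum; reactants and products keep the structures optimised at B3LYP-D3(BJ)/def2-SVP, at whichever level their energy is computed.

At B3LYP/def2-SVP, -0.5 kcal/mol is computed as the reaction energy of the 3-furyl member, -2.6 kcal/mol as that of the 4-pyridyl member; the 4-pyridyl member's reaction energy is the lower of the two, by 2.1 kcal/mol.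

The 3-furyl member has a reaction energy of -1.5 kcal/mol at B3LYP-D3(BJ)/def2-SVP, the 4-pyridyl member one of -3.7 kcal/mol; the 4-pyridyl member's reaction energy is the lower of the two, by 2.2 kcal/mol.

Run the 4-pyridyl member's reaction forwards and the 3-furyl member's backwards, on paper: the energy of that exchange is the 4-pyridyl member's reaction energy less the 3-furyl member's.

The shifts from B3LYP/def2-SVP to B3LYP-D3(BJ)/def2-SVP are -1.0 kcal/mol (the 3-furyl member) and -1.1 kcal/mol (the 4-pyridyl member); the difference reads -2.1 kcal/mol at B3LYP/def2-SVP and -2.2 kcal/mol at B3LYP-D3(BJ)/def2-SVP and so changes by 0.1 kcal/mol.

For 350 pairs from 307 reactions of the class, a reaction energy shifts by 0.6 kcal/mol in the median, a difference by 0.4 kcal/mol (sizes only); eight in ten differences change by 0.8 kcal/mol at most; a lower member is named at B3LYP/def2-SVP in 253 pairs; at B3LYP-D3(BJ)/def2-SVP that member stays lower in 238, gives way in none, and the call is too close in 15; this pair is part of that count.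

For a pair of the class that was not counted, take the difference as it stands at B3LYP/def2-SVP and use that value at B3LYP-D3(BJ)/def2-SVP: eight pairs out of ten stay within 0.8 kcal/mol; the lower member stays the lower in 238 of 253 pairs that can be ranked; single reaction energies are shifted more, but less than twice as much: 0.6 kcal/mol against 0.4 kcal/mol in the median; whether either level is right in itself, these counts do not say.

For this pair the rule is off by 0.1 kcal/mol, a miss within the 0.8 kcal/mol that covers eight pairs in ten; the ranking is the same both times: the 4-pyridyl member lies lower at B3LYP/def2-SVP and at B3LYP-D3(BJ)/def2-SVP.

How often such an estimate holds was counted on some computed cases of the class; for further cases it may hold less often.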